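Two bonds are at stake in `CC(C)c1cc[c:5]([N+:8]#[C-:3])cc1>>CC(C)c1cc[c:5]([C:3]#[N:8])cc1`: C5-C3 forms and C5-N8 breaks.

The step drawn here, read from left to right, is a rearrangement of an isocyanide to a nitrile.

What is each molecule? The reactant `[C-]#[N+]c1ccc(C(C)C)cc1` is an aryl isocyanide: a benzene ring that bears an isocyano group on one carbon and an isopropyl group on the carbon para to it. The product `CC(C)c1ccc(C#N)cc1` has the same ring and the same isopropyl group, with a cyano group where the isocyano group stood. The two structures hold the same atoms, and a single molecule enters the step, with no partner beside it.

Which atom is joined to the ring on each side? In the reactant, the ring carbon C5 is bonded to N8, and N8 is bonded to C3, the end of the chain. In the product, C5 is bonded to C3, and N8 is the end of the chain. Read outward from the ring, the atoms run C5, N8, C3 on the left of the arrow and C5, C3, N8 on the right.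

What do the drawn structures say of the link between C3 and N8? A triple bond joins these two atoms on both sides of the arrow. Formal charges appear in the reactant alone, a positive one on N8 and a negative one on C3. The product carries none on either atom.

What does the step bear at its reacting atoms? C5 has no hydrogen, and its three bonds within and out of the ring are to two ring carbons and the migrating group. Each of those two ring neighbours carries one hydrogen, and neither of them bears a substituent. C3 and N8 carry no group of their own.

Where does the remaining substituent stand? The isopropyl group sits on the ring carbon para to C5 and is bonded to none of the reacting atoms. Its branching carbon carries one hydrogen and two methyl groups. The ring has four hydrogens in all, and the ring and the isopropyl group are drawn alike on both sides of the arrow.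

How far a bond has come means the share that it has made of its change in Wiberg bond order between the path's two ends; energies are electronic, at B3LYP-D3(BJ)/def2-SVP, in the gas phase, counted from the minimum at the reactant end of the path. This step's barrier is 42.0 kcal/mol and its reaction energy -19.5 kcal/mol. The saddle point in numbers: C5-C3 1.63 Å (bond order 0.70) and C5-N8 1.79 Å (bond order 0.44).

At the saddle point the two forming and breaking bonds have come 61% of their way on the mean; its class, 195 steps computed alike, has a median of 61%, with eight of ten from 53% to 62%: this step lies at that median. Beside two other classes computed alike, from the most downhill on, each with its median reaction energy and the median of how far the bonds have come at its saddle points: a loss of carbon dioxide from a dioxazolone to an isocyanate (the Lossen type), 65 steps: -46.0 kcal/mol, 45%; this step's class, 195 steps: -19.3 kcal/mol, 61%; a 1,3-shift of a silyl group from nitrogen to oxygen, 46 steps: +9.2 kcal/mol, 51%. Within 8 points of the median of this step's class: there lie eight of ten or more of its steps, and so much a next step of the class has to allow for.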